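`c1coc(/[CH:4]=[CH:5]/[CH:3]=[CH:2]/COC[CH:6]=[CH2:7])c1`

Let us write down what has to happen. Two bonds have to be made, C2-C6 and C4-C7, and the step as drawn is this: `c1coc(/[CH:4]=[CH:5]/[CH:3]=[CH:2]/COC[CH:6]=[CH2:7])c1>>c1coc([C@@H:4]2[CH2:7][C@H:6]3COC[C@@H:2]3[CH:3]=[CH:5]2)c1`. As drawn, from left to right, this step is an intramolecular Diels-Alder reaction.

Now we read the left-hand structure slowly. A furan ring carries C4 at its carbon next to the ring oxygen. C4 is double-bonded to C5, C5 is singly bonded to C3, and C3 is double-bonded to C2. C2 is bonded to a methylene group, and that group is bonded to the ether oxygen. The ether oxygen is bonded to another methylene group, which is bonded to C6, and C6 is double-bonded to the terminal carbon C7. Both new bonds join atoms of this one chain, and no bond breaks outright in the drawing.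

On the right-hand side, C5-C4 drops to a single bond, C2-C3 drops to a single bond, C6-C7 drops to a single bond, and C3-C5 rises to a double bond. The right-hand structure holds a six-membered all-carbon ring and a five-membered ring with the ether oxygen in it, and the furan ring is still there as a substituent. Those two new rings share one bond, C2-C6.

We need our conventions on the board. For the energies, barriers are counted from the minimum at the reactant end of the path; unless something else is named they are given in electronic energy, in the gas phase, at B3LYP-D3(BJ)/def2-SVP. For the bonds, the bond orders are of Wiberg's kind, in the IAO basis and the charges are IAO charges.

Let us walk the path from the reactant end, with our eyes on the gaps C2-C6 and C4-C7: 23% into the stretch of the path in which the bonds change, the electronic energy at B3LYP-D3(BJ)/def2-SVP in the gas phase stands at 12.9 kcal/mol above the minimum at the reactant end of the path; C2-C6 is 2.38 Å long (bond order 0.14), C4-C7 is 2.58 Å long (0.11).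

Where does the transition state lie? The transition state comes at 47% of the stretch of the path in which the bonds change. Judged by how far the bond changes have come, the transition state is early.

How high does the path stand at that transition state? The calculation gives a 17.4 kcal/mol barrier in electronic energy above the minimum at the reactant end of the path at B3LYP-D3(BJ)/def2-SVP in the gas phase. Right beside it we write a 21.0 kcal/mol barrier in electronic energy above the minimum at the reactant end of the path at ωB97M-V/def2-TZVP//B3LYP-D3(BJ)/def2-SVP in the gas phase. The path has a single stage.

How long are C2-C6 and C4-C7 at a point past the saddle point? 75% into the stretch of the path in which the bonds change, the electronic energy at B3LYP-D3(BJ)/def2-SVP in the gas phase stands at 2.6 kcal/mol above the minimum at the reactant end of the path; C2-C6 is 1.76 Å long (bond order 0.81), C4-C7 is 2.06 Å long (0.72).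

The point at 75% of that stretch is not the path's end: its energy stands 34.6 kcal/mol above the minimum at the product end of the path. The step as drawn carries a -32.0 kcal/mol reaction energy in electronic energy between the minima at the two ends of the path at B3LYP-D3(BJ)/def2-SVP in the gas phase.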